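Two bonds have to form in `Clc1ccc([N:6]=[N+:4]=[N-:8])cc1.C/[CH:2]=[CH:7]\OC(F)(F)F>>C[C@@H:2]1[N:6](c2ccc(Cl)cc2)[N:4]=[N:8][C@@H:7]1OC(F)(F)F`: N6-C2 and N8-C7. The drawing marks no bond as cut outright. Instead, C2-C7 drops to a single bond and N6-N4 drops to a single bond. The step drawn here, read from left to right, is a 1,3-dipolar cycloaddition of an azide to an alkene. Partner A is `[N-:8]=[N+:4]=[N:6]c1ccc(Cl)cc1`, which bears N4, N6 and N8, and partner B is `C/[CH:2]=[CH:7]\OC(F)(F)F`, which bears C2 and C7.

The substituents can be read directly from these structures. N6 carries the chlorine-bearing benzene ring, whereas N8 is the terminal nitrogen and carries no substituent. On the other side, C2 carries a methyl group and C7 carries the oxygen of a trifluoromethoxy group. N6 ends up joined to C2 and N8 to C7, so the product holds a ring of five atoms: C2, N6, N4, N8 and C7. Three questions remain open. Which pairing of frontier orbitals lies closer in energy? How far have the new bonds come at the saddle point? What does the passage cost, and where does the step end?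

The frontier orbitals of the two partners offer a starting point. The gap from the HOMO of partner A to the LUMO of partner B at B3LYP-D3(BJ)/def2-SVP, 6.5 eV, is larger than the gap from the HOMO of partner B to the LUMO of partner A at B3LYP-D3(BJ)/def2-SVP, 5.7 eV. The geometry of the passage is a separate question, and the saddle point itself has to be examined for that.

The optimised transition state has 2.18 Å for N6-C2 and 2.09 Å for N8-C7 at the transition state. For comparison, the path closes with an N6-C2 distance of 1.47 Å at the product end of the path and an N8-C7 distance of 1.47 Å. How far has each bond come in electronic terms? Here, the bond orders are of Wiberg's kind, in the IAO basis and the charges are IAO charges, at B3LYP-D3(BJ)/def2-SVP. At the saddle point, the bond order of N6-C2 at the transition state, 0.31, is smaller than that of N8-C7, 0.38. On average the two forming bonds stand at 36% of their change in bond order at the transition state, and the two forming bonds show a synchronicity of 0.92 at the transition state. Within the frameworks of the partners, the same structure has N6-N4 with a bond order of 1.38 at the transition state, C2-C7 with a bond order of 1.47 and N8-N4 with a bond order of 2.07.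

What happens to the charges on the atoms of one forming contact? The calculation places a charge of -0.26 e on N6 at the reactant end of the path beside a charge of -0.19 e on N6 at the transition state. For the carbon partner of that contact, it places a charge of -0.15 e on C2 at the reactant end of the path beside a charge of -0.10 e on C2 at the transition state.

Where does this structure lie between the two ends? The transition state is early, and the path has a single stage.

That leaves the energy of the passage. For the energies, unless something else is named, barriers are counted from the complex of the two partners and given in electronic energy, in the gas phase, at ωB97X-D/def2-SVP//B3LYP-D3(BJ)/def2-SVP. The climb to the saddle point comes out as a 27.8 kcal/mol barrier in electronic energy above the complex of the two partners at ωB97X-D/def2-SVP//B3LYP-D3(BJ)/def2-SVP in the gas phase. And where does the step end? The calculation closes it with a reaction energy that comes to -25.1 kcal/mol in electronic energy between the minima at the two ends of the path at ωB97X-D/def2-SVP//B3LYP-D3(BJ)/def2-SVP in the gas phase.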